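In `[O:1]=[CH2:4].C[C:7](C[CH3:5])=[CH2:6]>>C[C:7]1([CH2:6][CH2:4][OH:1])C[CH2:5]1` the carbon C7 of the alkene carries a methyl group and a chain of two carbons, and the end of that chain, C5, is a methyl carbon holding H5. C6 is the methylene end of the double bond. The partner, formaldehyde, brings its carbonyl carbon C4 and its oxygen O1.

Which bonds have to change on the way to the product? C4-C6 forms, joining the two molecules. O1-H5 forms and C5-H5 breaks, which moves H5 from carbon to oxygen. C5-C7 forms as well. C4-O1 drops to a single bond, and C7-C6 drops to a single bond.

What does the product look like as drawn? It has a three-membered ring made of C7, C5 and the carbon between them. C7 keeps its methyl group and also bears a chain of two carbons that ends in a hydroxyl group.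

Where was the saddle point located? At the saddle point the reacting atoms form a ring of six atoms. That saddle point and the minima on both sides were optimised at B3LYP-D3(BJ)/def2-SVP in gas phase, and every other level here is a single point on those geometries.

How high is the barrier at the level of the geometry itself? What follows is electronic energy at B3LYP-D3(BJ)/def2-SVP in the gas phase wherever nothing else is named, with each barrier counted from the separated molecules. The calculation finds a barrier of 41.5 kcal/mol in electronic energy above the separated molecules at B3LYP-D3(BJ)/def2-SVP in the gas phase.

What do the single points give for this saddle point? The first of them brings a barrier of 46.4 kcal/mol in electronic energy above the separated molecules at B3LYP/def2-SVP//B3LYP-D3(BJ)/def2-SVP in the gas phase. The second, with another functional and another basis set, brings a barrier of 46.8 kcal/mol in electronic energy above the separated molecules at M06-2X/def2-TZVP//B3LYP-D3(BJ)/def2-SVP in the gas phase. A further functional on that same basis set comes to a barrier of 47.4 kcal/mol in electronic energy above the separated molecules at ωB97M-V/def2-TZVP//B3LYP-D3(BJ)/def2-SVP in the gas phase.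

How far does each of these numbers lie from the one at the geometry's own level? For the first single point, set against B3LYP-D3(BJ)/def2-SVP, B3LYP/def2-SVP//B3LYP-D3(BJ)/def2-SVP raises the barrier, counted from the separated molecules, by 4.9 kcal/mol, both in electronic energy in the gas phase. For the second, set against B3LYP-D3(BJ)/def2-SVP, M06-2X/def2-TZVP//B3LYP-D3(BJ)/def2-SVP raises the barrier, counted from the separated molecules, by 5.3 kcal/mol, both in electronic energy in the gas phase. For the third, set against B3LYP-D3(BJ)/def2-SVP, ωB97M-V/def2-TZVP//B3LYP-D3(BJ)/def2-SVP raises the barrier, counted from the separated molecules, by 5.9 kcal/mol, both in electronic energy in the gas phase.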